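What did the forecaster have in front of it? Only the drawn structures, the list of bonds that change, the level and the medium. It had no energy, no distance, no bond order. I start from the same place.

The reactant is `N#[C:8][NH:5]O[CH:7]=[O:6]`. N5 carries a hydrogen and the cyano carbon C8. N5 is also joined to an oxygen, and that oxygen is joined to the formyl carbon C7. C7 is double-bonded to O6. The product is `N#[C:8][O:6][C@H:7]1O[NH:5]1`. There N5, C7 and the bridging oxygen make a ring of three atoms, and the cyano group sits on O6. I write down what must happen. N5-C7 forms. C8-O6 forms. N5-C8 breaks. C7-O6 drops to a single bond. The reacting atoms N5, C7, O6 and C8 form a ring of four atoms at the saddle point.

Now the forecaster's line of thought. The forecaster reasoned that moving a cyano group across a four-centred arrangement would be awkward, with poor overlap for the migrating carbon. It reasoned that closing a small ring holding a nitrogen-oxygen bond should cost energy. The forecaster argued that the cyano group would give up its conjugation with the nitrogen. The forecaster concluded that the product should lie above the reactant, and that the barrier should be high. It reasoned that the transition state should look like the high-energy product and should therefore come late. From that lateness the forecaster pictured N5-C7 as still some way from its ring value, and it expected N5-C8 to be stretched a good deal.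

I go on to the calculated saddle point, geometry before energy. I take the ring-closing bond and look at the optimised structure, which has an N5-C7 distance of 1.45 Å at the transition state. On this bond, the forecast of 1.75 Å for N5-C7 is 0.30 Å longer than the calculated value. For reference, the path ends with an N5-C7 distance of 1.41 Å at the product end of the path.

Next the bond that has to go. It starts with an N5-C8 distance of 1.35 Å at the reactant end of the path. At the saddle point I find an N5-C8 distance of 1.58 Å at the transition state. The forecast of 1.95 Å for N5-C8 is 0.37 Å longer than the calculated value. The third partner, the new bond to oxygen, shows a C8-O6 distance of 1.61 Å.

Which atoms actually move at the top? The saddle point has a single imaginary frequency of 607i cm-1. In that mode, C8-O6 makes up 50% of the stretching of the three forming and breaking bonds in the imaginary mode, and N5-C8 makes up 45% of the stretching of the three forming and breaking bonds in the imaginary mode. By contrast N5-C7 makes up 4% of the stretching of the three forming and breaking bonds in the imaginary mode.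

Now the energy. A convention is needed here: barriers are counted from the minimum at the reactant end of the path; unless something else is named they are given in electronic energy, in the gas phase, at ωB97M-V/def2-TZVP//B3LYP-D3(BJ)/def2-SVP. The energy change of the step enters as a reaction energy in electronic energy between the minima at the two ends of the path at ωB97M-V/def2-TZVP//B3LYP-D3(BJ)/def2-SVP in the gas phase that comes to 27.9 kcal/mol. How high is the climb? I check the geometry level, which yields a barrier of 83.7 kcal/mol in electronic energy above the minimum at the reactant end of the path at B3LYP-D3(BJ)/def2-SVP in the gas phase. The reference level returns a barrier of 79.2 kcal/mol in electronic energy above the minimum at the reactant end of the path at ωB97M-V/def2-TZVP//B3LYP-D3(BJ)/def2-SVP in the gas phase. Set against that number, the blind forecast of 52.0 kcal/mol for the barrier in electronic energy above the minimum at the reactant end of the path at ωB97M-V/def2-TZVP//B3LYP-D3(BJ)/def2-SVP in the gas phase lies 27.2 kcal/mol under the calculated value.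

The remaining question is where the saddle point stands between the two ends. I need bond orders for that, with one definition: by bond order is meant the Wiberg bond order in the IAO basis, by charge the IAO charge, at B3LYP-D3(BJ)/def2-SVP. Bond by bond: N5-C7 has covered 85% of the way to its product bond order at the transition state. Then C8-O6 has covered 55% of the way to its product bond order, and N5-C8 has covered 40% of the way to its product bond order. The mean is what I want: on average the three forming and breaking bonds stand at 60% of their change in bond order. As to the position, the blind forecast that the transition state would be late does not hold: this is a central transition state.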